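`O=C(C(F)(F)F)[C:4]1=[CH:8][CH2:9][CH2:5]1>>O=C(C(F)(F)F)[C:4]([CH:8]=[CH2:9])=[CH2:5]`

`COc1ccc([C:4]2=[CH:8][CH2:9][CH2:5]2)cc1>>COc1ccc([C:4]([CH:8]=[CH2:9])=[CH2:5])cc1`

The two reactions shown share their class: either one, taken from left to right as drawn, is an electrocyclic ring opening of a cyclobutene.

Same in both the trifluoroacetyl member and the 4-methoxyphenyl member: the left-hand side is a four-membered carbon ring holding one carbon-carbon double bond, and the right-hand side is an open carbon chain holding two. Left-hand side, atom by atom: the ring atoms in sequence are C4, C8, C9 and C5, with C5 bonded back to C4 and the double bond between C4 and C8. Right-hand side: the chain reads C5, C4, C8, C9, with C5 and C9 as its two methylene ends.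

Bond changes, the same for both: C9-C5 breaks, and the ring is gone. C8-C4 drops to a single bond. C9-C8 rises to a double bond, and C4-C5 rises to a double bond.

The one group that changes is the one on C4. The trifluoroacetyl member carries a trifluoroacetyl group there, attached through its carbonyl carbon. The 4-methoxyphenyl member carries a 4-methoxyphenyl group there, attached through a benzene ring carbon, with the methoxy group at the opposite ring position. C4 is one of the atoms whose bonds change, so on both sides of each reaction the group sits directly on such an atom. The fluorines and the methoxy group lie further off.

Right-hand side less left-hand side, taken between the reactant and the product, each at its lowest located minimum: that is either member's reaction energy; a difference of 1.0 kcal/mol or less is too close to call; above that, the lower reaction energy is the more negative or less positive one; only the kind of energy changes; level and medium stay B3LYP-D3(BJ)/def2-SVP and the gas phase; the structures of reactants and products were optimised once, at B3LYP-D3(BJ)/def2-SVP, and their harmonic frequencies come from that level too; a molecule's zero-point-corrected energy takes in, beside the electronic energy, the energy that its harmonic vibrations keep at absolute zero.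

In electronic energy the reaction energy of the trifluoroacetyl member is -4.3 kcal/mol and that of the 4-methoxyphenyl member -5.8 kcal/mol; the two differ by 1.5 kcal/mol, with the 4-methoxyphenyl member the lower.

The trifluoroacetyl member has a reaction energy of -5.0 kcal/mol in the zero-point-corrected energy, the 4-methoxyphenyl member one of -6.6 kcal/mol: a difference of 1.6 kcal/mol, and the 4-methoxyphenyl member lies lower.

The difference, the 4-methoxyphenyl member's reaction energy less the trifluoroacetyl member's, is what a formal exchange would cost or give: the 4-methoxyphenyl member's reaction forwards together with the trifluoroacetyl member's backwards.

Between electronic energy and the zero-point-corrected energy the shifts in reaction energy are -0.7 kcal/mol for the trifluoroacetyl member, -0.8 kcal/mol for the 4-methoxyphenyl member; that takes the difference from -1.5 kcal/mol to -1.6 kcal/mol: a change of 0.1 kcal/mol.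

For this class the count runs over 177 pairs, which draw on 120 reactions: the median shift of a reaction energy is 0.8 kcal/mol in size, the median change of a difference 0.2 kcal/mol; eight in ten differences change by 0.3 kcal/mol or less; 114 pairs can be ranked in electronic energy, and in the zero-point-corrected energy the ranking is unchanged in 111, reversed in none and lost, as too close, in 3; this pair is part of that count.

Looking ahead to the next pair of this class, estimate the difference in the zero-point-corrected energy by the one in electronic energy; eight times out of ten the two lie within 0.3 kcal/mol; in 111 of the 114 ranked pairs the lower member stays the same; for a single reaction energy the median shift is 0.8 kcal/mol, two times the difference's 0.2 kcal/mol or more; the 0.3 kcal/mol reflects how the differences scatter, not how accurate the harmonic treatment is.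

This pair's own difference changes by 0.1 kcal/mol between the two settings, within the rule's 0.3 kcal/mol; the 4-methoxyphenyl member stays the lower member, in electronic energy and in the zero-point-corrected energy.

How often such an estimate holds was counted on some computed cases of the class; for further cases it may hold less often.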